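`C[c:3]1[n:2][n:9][cH:10][n:8][n:4]1.C[C:1]#[C:5]C(F)(F)F>>C[C@:3]12[N:2]=[N:9][C@H:10]([N:8]=[N:4]1)[C:5](C(F)(F)F)=[C:1]2C`

`C[c:3]1[n:2][n:9][cH:10][n:8][n:4]1.CC[C:5]#[C:1]C>>CC[C:5]1=[C:1](C)[C@@:3]2(C)[N:2]=[N:9][C@@H:10]1[N:8]=[N:4]2`

The pair shown is made of two reactions of a single class: each time, from left to right as drawn, a Diels-Alder reaction of an azine with an alkyne.

The trifluoromethyl member and the ethyl member start from one and the same azine, a ring closed through C3, N2, N9, C10, N8 and N4, with a methyl group on C3 and a hydrogen on C10. Beside it on the left-hand side of each reaction stands an alkyne, with C1 and C5 joined by a triple bond and a methyl group on C1. The right-hand side of each reaction is one bicyclic molecule in which C3 and C10 are bridged three ways: through N2-N9, through N4-N8 and through C1-C5. The new bonds are C3-C1 and C10-C5. No bond is gone outright, but several change as drawn: C3-N2, C3-N4, N8-C10 and N9-C10 drop to single bonds, N2-N9 and N4-N8 rise to double bonds, and C1-C5 is a double bond where the left-hand side has a triple one. The one changed group stands on C5: a trifluoromethyl group in the trifluoromethyl member, an ethyl group in the ethyl member. On each side it sits on an atom whose bonds change: on the left-hand side C5 is an alkyne carbon, and on the right-hand side C5 carries the new bond to C10.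

The four reaction energies are electronic energies, computed for the gas phase; reaction energies are ranked with their signs, the more negative being the lower, and not ranked at 1.0 kcal/mol or less apart; structures are not part of the comparison: reactants and products are those optimised at B3LYP-D3(BJ)/def2-SVP for both levels; both reaction energies are defined alike: the difference between the separate, relaxed molecules of the two sides, with the left-hand side subtracted.

Taken at B3LYP-D3(BJ)/def2-SVP, the reaction energy is -41.4 kcal/mol in the trifluoromethyl member's case and -37.5 kcal/mol in the ethyl member's: the trifluoromethyl member is lower in reaction energy by 3.9 kcal/mol.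

At ωB97M-V/def2-TZVP, -41.1 kcal/mol is computed as the reaction energy of the trifluoromethyl member, -37.8 kcal/mol as that of the ethyl member: a difference of 3.3 kcal/mol, and the trifluoromethyl member lies lower.

The difference, the ethyl member's reaction energy less the trifluoromethyl member's, is what a formal exchange would cost or give: the ethyl member's reaction forwards together with the trifluoromethyl member's backwards.

On going from B3LYP-D3(BJ)/def2-SVP to ωB97M-V/def2-TZVP the reaction energy of the trifluoromethyl member shifts by +0.3 kcal/mol, the one of the ethyl member by -0.3 kcal/mol; the difference between the two changes by 0.6 kcal/mol, from +3.9 kcal/mol to +3.3 kcal/mol.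

In this class, where 100 pairs of 84 reactions are counted, a pair's difference changes by a median of 0.9 kcal/mol, against 1.0 kcal/mol for a reaction energy alone, both as sizes; in eight pairs out of ten the change is 1.2 kcal/mol or less; a lower member is named at B3LYP-D3(BJ)/def2-SVP in 82 pairs; at ωB97M-V/def2-TZVP that member stays lower in 71, gives way in none, and the call is too close in 11; this pair was itself counted for the class.

For one more pair from the class, the difference at ωB97M-V/def2-TZVP can be put equal to the one at B3LYP-D3(BJ)/def2-SVP, a rule that is off by 1.2 kcal/mol or less eight times out of ten; the lower member stays the lower in 71 of 82 pairs that can be ranked; a difference changes by 0.9 kcal/mol in the median, a reaction energy on its own shifts by 1.0 kcal/mol: more, though not twice as much; the counts compare one setting with the other and give no verdict on either level.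

This pair: a change of 0.6 kcal/mol in the difference, within the 1.2 kcal/mol that covers eight pairs in ten; the ranking is the same both times: the trifluoromethyl member lies lower at B3LYP-D3(BJ)/def2-SVP and at ωB97M-V/def2-TZVP.

How often such an estimate holds was counted on some computed cases of the class; for further cases it may hold less often.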